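The question set is to follow the step `C[N:8]=[N+:2]=[N-:4].C[C:3]#[C:5]c1cccnc1>>C[n:8]1[n:2][n:4][c:5](-c2cccnc2)[c:3]1C` from its reactant end to its product end, and to say where the transition state lies and how high the barrier stands.

The answer starts from the drawn structures. In the azide `C[N:8]=[N+:2]=[N-:4]` a methyl group sits on N8, its neighbour N2 carries the formal positive charge, and the terminal atom N4 carries the formal negative charge. The three nitrogens form an unbranched chain with N2 in the middle. In the alkyne `C[C:3]#[C:5]c1cccnc1` a methyl group sits on C3 and a pyridine ring sits on C5. One ring carbon lies between the point of attachment on that pyridine ring and its ring nitrogen. C3 and C5 are joined by the triple bond, and neither carries a hydrogen.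

Comparing the two sides of the drawing, two bonds form: N8-C3 and N4-C5. The product `C[c:3]1[c:5](-c2cccnc2)[n:4][n:2][n:8]1C` holds a ring of five atoms, three of them nitrogen and two of them carbon. Around that ring N8 is bonded to N2 and C3, N4 is bonded to N2 and C5, and C3 is bonded to C5. The methyl groups remain on N8 and C3, which are neighbouring ring atoms, and the pyridine ring remains on C5, next to N4. N8-N2 and N2-N4, drawn as double bonds in the azide, and C3-C5, drawn as a triple bond in the alkyne, stand as ring bonds in the product.

As drawn, from left to right, this step is a 1,3-dipolar cycloaddition of an azide to an alkyne.

For the path, the level is B3LYP-D3(BJ)/def2-SVP in the gas phase, the energies are given in electronic energy and a barrier is counted from the complex of the two partners, unless something else is named. Charges are IAO charges and bond orders are Wiberg bond orders in the IAO basis.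

The bonds to watch along the path are N8-C3 and N4-C5. In the calculation, at 4% of the stretch of the path in which the bonds change, the electronic energy at B3LYP-D3(BJ)/def2-SVP in the gas phase is 17.3 kcal/mol above the complex of the two partners, with N8-C3 at 2.45 Å (bond order 0.08), N4-C5 at 2.52 Å (0.08).

Where does the transition state lie? The transition state comes at 29% of the stretch of the path in which the bonds change.

How high does it stand? The calculation gives a barrier that comes to 22.4 kcal/mol in electronic energy above the complex of the two partners at B3LYP-D3(BJ)/def2-SVP in the gas phase. Beside it, the computed path has a barrier that comes to 26.1 kcal/mol in electronic energy above the complex of the two partners at ωB97M-V/def2-TZVP//B3LYP-D3(BJ)/def2-SVP in the gas phase.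

How far have the forming bonds changed at that point? At the transition state the two forming bonds stand, on average, at 21% of their change in bond order; under 40% counts as early and over 60% as late, so it is early; the per cent of the stretch measures something else, the place on the way. Along the path the bonds change in one stage.

The atoms to look at next are again N8 and C3, and N4 and C5. In the calculation, at 76% of the stretch of the path in which the bonds change, the electronic energy at B3LYP-D3(BJ)/def2-SVP in the gas phase is 16.1 kcal/mol below the complex of the two partners, with N8-C3 at 1.70 Å (bond order 0.90), N4-C5 at 1.65 Å (0.96).

From the point at 76% of that stretch the energy has 51.0 kcal/mol yet to fall to the minimum at the product end of the path. The calculation gives a reaction energy of -67.1 kcal/mol in electronic energy between the minima at the two ends of the path at B3LYP-D3(BJ)/def2-SVP in the gas phase.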